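Here is today's step on the board, and I want you to keep your eyes on it: `O=[C:4]1[CH2:8][CH2:1][C@@H:3]1c1ccccn1>>O=[C:4]=[CH2:8].c1ccc([CH:3]=[CH2:1])nc1`.

The forecaster's first thought on seeing it was of a ring that would come apart into two molecules. The step drawn here, read from left to right, is a [2+2] cycloreversion of a cyclobutanone to a ketene and an alkene.

Read the drawing with me before we go on. The ring has four atoms: C4, C8, C1 and C3. C4 is the carbonyl carbon, C8 and C1 are the two methylene carbons, and C3 carries the pyridine ring. Which bonds go? C8-C1 breaks and C3-C4 breaks. On the right-hand side C8-C4 has risen to a double bond in the ketene, and C1-C3 has risen to a double bond in the vinyl group on the pyridine.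

Now imagine you have only these structures, as the forecaster did. What height would you give the climb? The forecaster reasoned that opening a four-membered ring should lower the barrier. It also reasoned that trading two ring bonds for two pi bonds would still carry a real enthalpic cost. What about the shape of the top? The forecaster argued that breaking C3-C4 would put radical or cationic character on C3. It expected the pyridine ring to stabilise that character by conjugation. C3-C4 should therefore be the longer of the two breaking bonds at the transition state, while C8-C1 should be stretched only modestly. And where on the path would the top lie? The forecaster judged that the step would cost energy overall and that one bond would already be largely broken, so it expected a late transition state.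

Now to the calculation. Barriers are counted from the reactant at its lowest located minimum; unless something else is named they are given in electronic energy, in the gas phase, at ωB97M-V/def2-TZVP//B3LYP-D3(BJ)/def2-SVP.

How much does the whole step cost? The calculation gives a reaction energy in electronic energy between the separate, relaxed molecules of the two sides at ωB97M-V/def2-TZVP//B3LYP-D3(BJ)/def2-SVP in the gas phase that comes to 25.3 kcal/mol.

And the top of the path? The climb comes out as a 53.1 kcal/mol barrier in electronic energy above the reactant at its lowest located minimum at ωB97M-V/def2-TZVP//B3LYP-D3(BJ)/def2-SVP in the gas phase. The blind forecast of 45.0 kcal/mol for the barrier in electronic energy above the reactant at its lowest located minimum at ωB97M-V/def2-TZVP//B3LYP-D3(BJ)/def2-SVP in the gas phase lies 8.1 kcal/mol under the calculated value.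

What does the saddle point look like? It is a true one, with a single imaginary frequency of 528i cm-1, and of the stretching of the two breaking bonds in the imaginary mode, C3-C4 makes up 69%.

Take the methylene bond, C8-C1, where the optimised structures have C8-C1 measuring 1.56 Å at the reactant end of the path and C8-C1 measuring 2.36 Å at the transition state. The forecast of 1.90 Å for C8-C1 is 0.46 Å shorter than the calculated value.

Now the bond to the carbonyl carbon, C3-C4, with C3-C4 measuring 1.56 Å at the reactant end of the path and C3-C4 measuring 1.86 Å at the transition state. The forecast of 2.30 Å for C3-C4 is 0.44 Å longer than the calculated value.

How far have the bonds come at that point? Bond orders are Wiberg bond orders in the IAO basis and charges are IAO charges, at B3LYP-D3(BJ)/def2-SVP.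

For the breaking pair you find a bond order of 0.36 for C8-C1 at the transition state and a bond order of 0.50 for C3-C4. The two remaining ring bonds stand at a bond order of 1.40 for C8-C4 and a bond order of 1.28 for C1-C3.

Put as progress, C8-C1 has made 64% of its change in bond order, and C3-C4 has made 45% of its change in bond order. At the transition state, C3-C4 is less advanced than C8-C1. The two breaking bonds have made 55% of their change in bond order on average at the transition state.

How many stages does the path have? Along the path the bonds change in one stage.

The blind forecast that the transition state would be late does not hold: this is a central transition state.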